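`C[C:6](=[CH2:7])[CH2:2][S@:5](C)=[N:3]C(=O)c1c(F)c(F)c(F)c(F)c1F`

On sulfur S5 of the reactant, `[CH2:7]=[C:6](C)[CH2:2][S@:5](C)=[N:3]C(=O)c1c(F)c(F)c(F)c(F)c1F`, sit a methyl group and the methylene carbon C2 of a branched allyl chain; on nitrogen N3, at the other end of the sulfur-nitrogen double bond, sits a pentafluorobenzoyl group. The product is `C=C(C)CN(SC)C(=O)c1c(F)c(F)c(F)c(F)c1F`. With labels on the reacting atoms, the whole step is `C[C:6](=[CH2:7])[CH2:2][S@:5](C)=[N:3]C(=O)c1c(F)c(F)c(F)c(F)c1F>>C[C:6]([CH2:7][N:3](C(=O)c1c(F)c(F)c(F)c(F)c1F)[S:5]C)=[CH2:2]`. As drawn, from left to right, this step is a [2,3] rearrangement of an allyl sulfilimine to an N-allyl sulfenamide.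

Follow the chain out from sulfur. C2 is joined to C6, C6 carries a methyl group, and C6 is double-bonded to the terminal methylene carbon C7. Besides sulfur, N3 has the carbonyl carbon as its one neighbour, and that carbonyl carbon carries a benzene ring with five fluorines on it. S5 is drawn with a defined configuration in the reactant and with none in the product, where it has two neighbours, its methyl group and N3.

Now the changes. C7-N3 forms, joining the terminal carbon of the allyl chain to nitrogen. C2-S5 breaks, and sulfur no longer holds any carbon of that chain. C6-C2 rises to a double bond, and C7-C6 drops to a single bond. The sulfur-nitrogen bond, double on the left, is single on the right. In the product N3 carries three groups, namely C7, the carbonyl carbon and S5, and C2 is the terminal methylene carbon of the alkene.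

Every barrier here is an electronic energy at B3LYP-D3(BJ)/def2-SVP; no structure was relaxed in a solvent model: each such model acts on the gas-phase geometries as they are; every barrier is taken from the reactant at its lowest located minimum. For this step a barrier of 15.3 kcal/mol in a conductor-like polarizable continuum model of acetonitrile stands beside one of 14.7 kcal/mol in the SMD (solvation model based on density) continuum model of acetonitrile: a change of -0.6 kcal/mol. In the class as counted, 43 steps, the same change of model shifts the barrier by -0.7 kcal/mol in the median, and by -0.8 kcal/mol to -0.4 kcal/mol in eight of ten; this step, itself counted, lies within that span. If a further step of this class is in question, take 0.7 kcal/mol off the value in the conductor-like model of acetonitrile, and the result estimates that step's barrier in the SMD model of acetonitrile; that estimate has a margin of 0.3 kcal/mol (so far does the span reach from its median); what the margin covers is the shift's spread among the counted steps, not a model's error. On the present step 15.3 kcal/mol less 0.7 kcal/mol comes out at 14.6 kcal/mol, beside 14.7 kcal/mol computed in the SMD model of acetonitrile, a distance of 0.1 kcal/mol, inside the margin; without the 0.7 kcal/mol of the rule the gap is 0.6 kcal/mol. On the same geometries the more reliable ωB97M-V/def2-TZVP puts this step's gas-phase barrier 12.7 kcal/mol higher than B3LYP-D3(BJ)/def2-SVP does.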